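Let us walk this one through from the start, and you keep your eyes on the atoms. At the reactant end you have two separate molecules. One is `[CH:5]#[N+:8][NH-:4]`, a chain of three heavy atoms: the carbon C5, the central nitrogen N8 with its formal positive charge, and the terminal nitrogen N4 with its formal negative charge. The other is `COC(=O)[C:3](OC(C)=O)=[CH2:9]`, an alkene in which C9 is a plain methylene end, while C3 bears both the methyl ester group and the acetoxy group.

Now look at the product, `COC(=O)[C@@:3]1(OC(C)=O)[NH:4][N:8]=[CH:5][CH2:9]1`. What has to happen? C5-C9 forms and N4-C3 forms, two new bonds, so a ring of five atoms closes. Inside the chain, C5-N8 drops to a double bond, and in the alkene C9-C3 drops to a single bond. The reacting atoms at the saddle point form a ring of five atoms, with the carbonyl group of the methyl ester s-cis to the C9-C3 double bond.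

That leaves you with three open questions. How high is the climb? Where on the path does the transition state lie? And do the two new bonds change as a pair, or one and then the other?

Two conventions are needed for the walk. On the energies, what follows is electronic energy at B3LYP-D3(BJ)/def2-SVP in the gas phase wherever nothing else is named, with each barrier counted from the complex of the two partners. On the bonds, the bond orders are of Wiberg's kind, in the IAO basis.

Start at the near end of the path and look at the two gaps, carbon to carbon and nitrogen to carbon. There, 1% into the stretch of the path in which the bonds change, the electronic energy at B3LYP-D3(BJ)/def2-SVP in the gas phase stands at 4.0 kcal/mol above the complex of the two partners; C5-C9 is 2.67 Å long (bond order 0.08), N4-C3 is 2.89 Å long (0.03).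

How high is the top? For the saddle point the computed answer is a barrier of 8.9 kcal/mol in electronic energy above the complex of the two partners at B3LYP-D3(BJ)/def2-SVP in the gas phase. Right beside it you can set the second level, with a barrier of 12.3 kcal/mol in electronic energy above the complex of the two partners at ωB97M-V/def2-TZVP//B3LYP-D3(BJ)/def2-SVP in the gas phase.

And where does that top stand? In the calculation, the transition state comes at 30% of the stretch of the path in which the bonds change. To place it by the bonds themselves, judged by how far the bond changes have come, the transition state is early.

Now go past the top, toward the product end, and look at the same two gaps again. Ask yourself which of them already has the length of an ordinary single bond. At this point, 76% into the stretch of the path in which the bonds change, the electronic energy at B3LYP-D3(BJ)/def2-SVP in the gas phase stands at 21.0 kcal/mol below the complex of the two partners; C5-C9 is 1.54 Å long (bond order 0.96), N4-C3 is 2.04 Å long (0.65).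

You have two points in hand, and you can compare the pairs of lengths and bond orders for yourself. What remains is the question of sequence. Is there a stop on the way, an intermediate between the two closures? On that, the path runs in one stage. And as for the sequence within it, along the path C5-C9 changes before N4-C3.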